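The step drawn as `COC(=O)C[N+:8](=[CH2:9])[O-:3].CN(C)[C:2]#[C:5]C>>COC(=O)C[N:8]1[CH2:9][C:5](C)=[C:2](N(C)C)[O:3]1` has its reacting atoms in plain view: C9 is a methylene end bonded to N8, N8 also bears O3 and a methylene group that leads on to the methyl ester, C2 bears the dimethylamino group, and C5 bears a methyl group. Partner A is `[CH2:9]=[N+:8]([O-:3])CC(=O)OC`, which bears O3, N8 and C9, and partner B is `C[C:5]#[C:2]N(C)C`, which bears C2 and C5. As drawn, from left to right, this step is a 1,3-dipolar cycloaddition of a nitrone to an alkyne. The product, `COC(=O)C[N:8]1[CH2:9][C:5](C)=[C:2](N(C)C)[O:3]1`, holds a five-membered ring. C9-C5 and O3-C2 are its new bonds, while C5-C2 drops to a double bond and C9-N8 drops to a single bond. Bond orders are Wiberg bond orders in the IAO basis and charges are IAO charges, at B3LYP-D3(BJ)/def2-SVP.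

From the structures alone, the dimethylamino group should donate its lone pair into the triple bond and make C5 the nucleophilic end. The forecaster reasoned that the ester-bearing group on N8 would make partner A electrophilic. It expected C5 to attack C9, and it expected O3 to close onto C2 only once C2 had become electrophilic. One would then expect an unbalanced transition state, with C9-C5 well developed and O3-C2 barely begun. The forecaster reasoned that the addition should be facile because C9 would offer no obstruction and charge transfer would stabilise the transition state.

The optimised saddle point carries a single imaginary frequency of 374i cm-1. Its geometry has 2.07 Å for C9-C5 and 2.52 Å for O3-C2 at the transition state. The forecast of 2.15 Å for C9-C5 turned out 0.08 Å too long, which counts as a hit. As to the oxygen end of the new ring, the forecast of 2.75 Å for O3-C2 turned out 0.23 Å too long. The path ends with C9-C5 measuring 1.51 Å at the product end of the path and O3-C2 measuring 1.39 Å.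

How far has each bond come at the saddle point? The bond order of C9-C5 at the transition state, 0.40, is larger than that of O3-C2, 0.18, and on average the two forming bonds stand at 29% of their change in bond order at the transition state. Along the path O3-C2 lags behind C9-C5. The blind forecast that C9-C5 would be further along than O3-C2 at the transition state holds: at the transition state, C9-C5 is further along than O3-C2. Of the remaining bonds, the same structure shows a bond order of 1.36 for C9-N8 at the transition state, a bond order of 2.31 for C5-C2 and a bond order of 1.17 for N8-O3. How is the motion across the saddle point shared? Of the stretching of the two forming bonds in the imaginary mode, C9-C5 makes up 79%. The saddle point is early, and along the path the bonds change in one stage.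

Which partner gives electrons? Partner B has given up 0.16 e of charge at the transition state, and partner A has taken up 0.16 e of charge at the transition state. The frontier orbitals point the same way: the gap from the HOMO of partner B to the LUMO of partner A at B3LYP-D3(BJ)/def2-SVP, 4.5 eV, is smaller than the gap from the HOMO of partner A to the LUMO of partner B at B3LYP-D3(BJ)/def2-SVP, 7.6 eV.

That leaves the height of the climb and the end of the step. What follows is electronic energy at ωB97M-V/def2-TZVP on geometries from B3LYP-D3(BJ)/def2-SVP in the gas phase, with each barrier counted from the complex of the two partners, wherever nothing else is named. The calculation gives a barrier of 16.4 kcal/mol at ωB97M-V/def2-TZVP//B3LYP-D3(BJ)/def2-SVP in the gas phase, in electronic energy, above the complex of the two partners. The blind forecast of 9.0 kcal/mol for the barrier in electronic energy above the complex of the two partners at ωB97M-V/def2-TZVP//B3LYP-D3(BJ)/def2-SVP in the gas phase turned out 7.4 kcal/mol too low. The step closes with a reaction energy of -51.0 kcal/mol at ωB97M-V/def2-TZVP//B3LYP-D3(BJ)/def2-SVP in the gas phase, in electronic energy, between the minima at the two ends of the path.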